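`CCC(C)(C)[c:8]1[n:3][s:7][c:4](=O)[o:6]1`

Reading the drawing for my own later use: C8 carries a branched alkyl group, attached through a carbon that bears two methyl groups and an ethyl group, and C4 carries a carbonyl oxygen. The step as drawn: `CCC(C)(C)[c:8]1[n:3][s:7][c:4](=O)[o:6]1>>CCC(C)(C)[C:8]#[N+:3][S-:7].O=[C:4]=[O:6]`. As drawn, from left to right, this step is a loss of carbon dioxide from a 1,3,4-oxathiazol-2-one to a nitrile sulfide. The reactant, `CCC(C)(C)[c:8]1[n:3][s:7][c:4](=O)[o:6]1`, is a five-membered ring of two carbons, one nitrogen, one sulfur and one oxygen. Its links run C8 to N3, N3 to S7, S7 to C4, C4 to O6 and O6 back to C8. On the product side stand two separate molecules. The nitrile sulfide, `CCC(C)(C)[C:8]#[N+:3][S-:7]`, is an open chain: alkyl group, C8, N3, S7, with a formal plus charge on N3 and a formal minus charge on the terminal S7. Carbon dioxide, `O=[C:4]=[O:6]`, has C4 in the middle, double-bonded to O6 and to the former carbonyl oxygen. Two bonds break, C8-O6 and S7-C4. No pair of atoms that stood apart in the reactant is bonded on the product side. C4-O6 rises to a double bond. C8-N3 is drawn as a triple bond in the nitrile sulfide. Only the level of the energy changes: the geometries are those of B3LYP-D3(BJ)/def2-SVP; all energies are electronic energies in the gas phase; a reaction energy is the difference between the separate, relaxed molecules of the two sides. From M06-2X/def2-TZVP to ωB97M-V/def2-TZVP this step's reaction energy goes from 17.5 kcal/mol to 21.8 kcal/mol: a shift of +4.3 kcal/mol. For this class (261 counted steps), the same change of level shifts the reaction energy by +4.7 kcal/mol in the median, by +4.4 kcal/mol to +5.0 kcal/mol in eight of ten; among those counted, this step lies under that span. On a further step of the class, its reaction energy at M06-2X/def2-TZVP plus 4.7 kcal/mol stands for the one at ωB97M-V/def2-TZVP, allowing 0.3 kcal/mol, as far as that span reaches from the median; the margin tells how well the one level can stand in for the other in this class, not how accurate either is. This step by the rule: 17.5 kcal/mol plus 4.7 kcal/mol comes to 22.2 kcal/mol; the calculation at ωB97M-V/def2-TZVP has 21.8 kcal/mol, 0.4 kcal/mol away, outside the margin.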